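What could the forecaster see, and what was hidden from it? It had the drawn structures, the list of bonds that change, and the method to be used. It had no energy, no length and no bond order from the calculation.

The structures themselves say a good deal. The reactant `[CH:3]#[C:7][CH2:8][C@:9]1(C)[CH2:1]N1` is a three-membered ring holding one nitrogen, with a methyl group and a propargyl chain on C9. The labelled reaction is `C[C@:9]1([CH2:8][C:7]#[CH:3])N[CH2:1]1>>C[C:9]1=[CH:1]N1.[CH2:3]=[C:7]=[CH2:8]`. H1 starts on the ring carbon C1 and ends on the terminal alkyne carbon C3, so C1-H1 breaks and C3-H1 forms. C9-C8 breaks, and the molecule falls into two fragments, `C[C:9]1=[CH:1]N1` and `[CH2:3]=[C:7]=[CH2:8]`. The reacting atoms H1, C1, C9, C8, C7 and C3 close a ring of six at the transition state.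

How high would the climb be? The forecaster reasoned that cutting a carbon-carbon bond and a carbon-hydrogen bond in one transition state should be costly in itself. It reasoned further that the ring product would be an uncomfortable place to arrive, with a double bond forced into a three-membered ring beside the nitrogen lone pair. The forecaster judged that the allene fragment could offer only limited compensation. The forecaster concluded that the barrier should stand above what such a fragmentation would ordinarily ask.

Where would the transition state lie? The forecaster expected an energetically costly step to have a product-like saddle point. It expected the migrating hydrogen to have moved off C1 toward the middle of its journey, and it expected the rupture of the bond between C9 and C8 to have gone a long way.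

Now to what has to be known. What do the three distances look like at the saddle point? The calculation gives 1.20 Å for C3-H1 and 1.67 Å for C1-H1 and 2.30 Å for C9-C8 at the transition state. For reference, the starting geometry has a C1-H1 distance of 1.09 Å at the reactant end of the path and a C9-C8 distance of 1.53 Å.

How far have the bonds changed? A convention is needed for that question: the bond orders are of Wiberg's kind, in the IAO basis and the charges are IAO charges, at B3LYP-D3(BJ)/def2-SVP. By that count, on average the three forming and breaking bonds stand at 73% of their change in bond order at the transition state, and C3-H1, C1-H1 and C9-C8 are about equally far along at the transition state. Does the path pause anywhere? According to the calculation, the path has a single stage. Which motion carries the system over the top? The saddle point has a single imaginary frequency of 634i cm-1, and of the stretching of the three forming and breaking bonds in the imaginary mode, C1-H1 makes up 69%.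

What does the climb cost? Here too a convention comes before the number: barriers are counted from the minimum at the reactant end of the path; unless something else is named they are given in electronic energy, in the gas phase, at ωB97M-V/def2-TZVP//B3LYP-D3(BJ)/def2-SVP. The calculation gives a barrier of 85.0 kcal/mol in electronic energy above the minimum at the reactant end of the path at ωB97M-V/def2-TZVP//B3LYP-D3(BJ)/def2-SVP in the gas phase. For the step as a whole it gives a reaction energy of 56.6 kcal/mol in electronic energy between the minima at the two ends of the path at ωB97M-V/def2-TZVP//B3LYP-D3(BJ)/def2-SVP in the gas phase.

What became of each guess? On the energy, the blind forecast of 60.0 kcal/mol for the barrier in electronic energy above the minimum at the reactant end of the path at ωB97M-V/def2-TZVP//B3LYP-D3(BJ)/def2-SVP in the gas phase came out 25.0 kcal/mol too low. On the place of the saddle point along the path, the blind forecast that the transition state would be late holds: the transition state is late. On the hydrogen leaving the ring carbon, the blind forecast of 1.40 Å for C1-H1 at the transition state came out 0.27 Å too short. On the carbon-carbon bond that separates the fragments, the forecast of 2.25 Å for C9-C8 came out 0.05 Å too short, which counts as a hit.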